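`CS(=O)(=O)[N:6]=[N+:4]=[N-:9].Fc1ccc([C:1]#[CH:8])cc1`

A methanesulfonyl group stands on N6, one end of the three-nitrogen chain N6, N4, N9, and a para-fluorophenyl ring stands on C1, the inner carbon of the alkyne, in `CS(=O)(=O)[N:6]=[N+:4]=[N-:9].Fc1ccc([C:1]#[CH:8])cc1>>CS(=O)(=O)[n:6]1[n:4][n:9][cH:8][c:1]1-c1ccc(F)cc1`. The step drawn here, read from left to right, is a 1,3-dipolar cycloaddition of an azide to an alkyne. The left side holds two molecules. Methanesulfonyl azide is drawn with a positive formal charge on the central N4 and a negative formal charge on N9, the outer nitrogen, which carries no substituent. The other molecule is a terminal alkyne, para-fluorophenylacetylene, whose outer carbon C8 bears a single hydrogen. Its fluorine stands on the aryl ring para to C1. The right side holds one molecule, drawn with no formal charges. It contains a five-membered ring of three nitrogen atoms and two carbon atoms, a triazole, and it carries the same count of atoms as the two molecules on the left. Two bonds form between the two molecules. N6-C1 forms and joins the sulfonyl-bearing nitrogen to the aryl-bearing carbon. N9-C8 forms and joins the unsubstituted nitrogen to the carbon that bears the hydrogen. No bond is drawn as breaking. C1-C8, a triple bond on the left, stands on the right as a ring bond. A single level serves throughout, B3LYP-D3(BJ)/def2-SVP in the gas phase, for geometries and harmonic frequencies too; both reaction energies are taken between the separate, relaxed molecules of the two sides, the reactant side's energy being taken off the product side's; the class is one in which two molecules become one; each species counts as an ideal gas at 1 atm, 298.15 K. For this step the calculation gives a reaction energy of -67.1 kcal/mol in electronic energy and of -48.6 kcal/mol in free energy: its correction is +18.5 kcal/mol. Two molecules end as one, so free motion has turned into vibration: the entropy term alone comes to +15.0 kcal/mol; zero-point energy and thermal enthalpy make up the other +3.5 kcal/mol of the correction. Leaving the class aside and counting all 22,021 computed steps in which two molecules become one, none larger than 28 non-hydrogen atoms, the corrections centre on a median of +18.1 kcal/mol, with four in five between +16.1 kcal/mol and +19.7 kcal/mol; where no class is known, add 18.1 kcal/mol to the electronic reaction energy and keep a margin of 2.0 kcal/mol. The margin is too narrow for some kinds of joining, though, whose correction is only about 15 kcal/mol. Within the class, over 427 counted steps, the correction has its median at +18.3 kcal/mol; +16.9 kcal/mol to +19.8 kcal/mol holds four of five; the step told here stands inside that range. The class's rule gives a further step's reaction energy in free energy as its electronic reaction energy plus 18.3 kcal/mol, give or take 1.5 kcal/mol (how far that range reaches from its median); the two margins come from how far the corrections scatter; the error of the level itself is in neither. Worked on this step, the rule by the count of molecules gives -49.0 kcal/mol; computed: -48.6 kcal/mol; 0.4 kcal/mol apart, inside the count's margin of 2.0 kcal/mol. With the class known, -67.1 kcal/mol plus 18.3 kcal/mol comes to -48.8 kcal/mol, which leaves 0.2 kcal/mol to the computed -48.6 kcal/mol, inside the class's margin of 1.5 kcal/mol; on this step the class's rule is the closer of the two. This step's electronic reaction energy is better taken from ωB97M-V/def2-TZVP, which on the same geometries gives -63.5 kcal/mol.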